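What can I say about the barrier of this step, and what carries over to a next step of its class?

Let us begin with the drawing, `C[C:9](=[O:2])/[CH:6]=[C:4](/C1CC1)[CH3:7]>>C/[C:9]([OH:2])=[CH:6]/[C:4](C1CC1)=[CH2:7]`. On C4 sit a cyclopropyl ring and the methyl carbon C7, and C4 is double-bonded to C6, which bears one hydrogen. The step drawn here, read from left to right, is a [1,5] sigmatropic shift of hydrogen from a methyl group, cis to the carbonyl group, to the oxygen of an enone or enal, giving a dienol.

Now take the reactant piece by piece. C6 links C4 to the carbonyl carbon C9, and C9 bears O2 and a methyl group. H7 starts on C7, and O2 is the atom that receives it. H7-C7 breaks and H7-O2 forms. C7-C4 rises to a double bond and C4-C6 drops to a single bond. C6-C9 rises to a double bond and C9-O2 drops to a single bond. The new product carries a hydroxyl group on C9 and a terminal methylene group on C4.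

Electronic energies in the gas phase, barriers from the reactant at its lowest located minimum; both levels on geometries from B3LYP-D3(BJ)/def2-SVP. 27.1 kcal/mol at B3LYP/def2-SVP, 27.0 kcal/mol at B3LYP-D3(BJ)/def2-SVP: this step's barrier moves by -0.1 kcal/mol between the two. That move has a median of -0.3 kcal/mol in its class (225 steps computed alike) and runs from -0.6 kcal/mol to +0.2 kcal/mol in eight of ten: this step lies inside that span. A small median move, -0.3 kcal/mol: the allowance is what to mind; what carries over to a next step computed alike is the barrier at B3LYP/def2-SVP plus the class's median, with an allowance of 0.5 kcal/mol, as an estimate of the barrier at B3LYP-D3(BJ)/def2-SVP: eight of ten or more of the counted steps lay inside. This step's own barriers, 27.1 kcal/mol at B3LYP/def2-SVP and 27.0 kcal/mol at B3LYP-D3(BJ)/def2-SVP, differ by 0.1 kcal/mol; the sum with the median is 26.8 kcal/mol, 0.2 kcal/mol the distance left: within the allowance; here the barrier at B3LYP/def2-SVP taken as it is lies nearer than the sum. This step belongs to the 225 steps counted.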